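I begin with what is drawn. `C1(=C([C@H](NCC#C)CC1)C)c1nc(sc1)[C:2]#[CH:7].c1(C[N:6]=[N+:8]=[N-:3])ccc(F)cc1>>Fc1ccc(cc1)C[n:6]1[n:8][n:3][c:2](-c2scc(C3=C([C@H](NCC#C)CC3)C)n2)[cH:7]1`. On the left stand two molecules. The substrate carries a terminal alkyne, C2 and C7, with C2 bonded to a thiazole ring and C7 bearing the hydrogen. A second alkyne on the amine nitrogen is the same on both sides. The fluorobenzyl azide has a chain of three nitrogens: N6 carries the benzyl carbon, N8 is the middle one, and N3 is the terminal one. On the right, C7-N6 and C2-N3 are new bonds. The product carries a new five-membered ring.

The drawing shows a cycloaddition of an azide to a terminal alkyne that gives the 1,4-triazole.

Now the forecast. The forecaster was shown the drawings, the changing bonds, the method and the questions, but no number. It reasoned that distortion would be the main cost. It expected the azide and the alkyne to bend from linearity before overlap paid anything back. It thought the thiazole ring would lower the acceptor orbital of the alkyne and reduce the barrier slightly. It also reasoned that weak contacts between the partners would be partly lost at the saddle point, and that this would add a little back. It guessed one figure for the barrier.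

Then the two new bonds. The forecaster thought the terminal carbon C7 would be the more electrophilic end of the alkyne. It reasoned that N6 would be the more nucleophilic end of the azide. It expected C7-N6 to be slightly shorter than C2-N3 at the transition state. It guessed a length for each of the two bonds.

I turn to the calculation, and I need the setting for its energies. Counting starts at the complex of both partners, with gas-phase electronic energy. The neural network potential OrbMol v2 produced the structures and energies. The potential approximates ωB97M-V with def2-TZVPD. Geometries and energies both carry a correction from a small network taught on similar steps at the potential's target DFT level.

I take the overall energy of the step next. It comes out as a -73.3 kcal/mol reaction energy between the two end minima. Now the climb. The computation shows a 23.9 kcal/mol barrier. The blind guess of 21.0 kcal/mol for the barrier lies 2.9 kcal/mol under the calculated value. A single conformer and arrangement of the partners was followed, and a lower one is not ruled out.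

Next I look at the bonds themselves. Wiberg bond orders and charges are from GFN2-xTB. The two new bonds come as C7-N6 with a bond order of 0.31 at the saddle and C2-N3 with a bond order of 0.24. In the alkyne I note C2-C7 with a bond order of 2.50. In the azide I note N6-N8 with a bond order of 1.44 and N8-N3 with a bond order of 2.13.

What about charge? The fluorobenzyl azide has given up electron density at the transition state, and the substrate has taken up electron density at the saddle point.

Last come the lengths. The product ring shows C7-N6 measuring 1.35 Å at the path's product end and C2-N3 at 1.36 Å at the path's end. The computed saddle point has a C7-N6 length of 2.05 Å. The guess of 2.07 Å for C7-N6 is 0.02 Å longer than the calculated value. For the other new bond I read C2-N3 at 2.22 Å in the transition state. The guess of 2.24 Å for C2-N3 is 0.02 Å longer than the calculated value.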